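`Clc1ccc([C:9]([CH2:8][CH2:6][CH:2]=[CH2:1])=[CH2:3])cc1`

The bonds of this step change within a ring of six atoms at the saddle point, made up of C1, C2, C6, C8, C9 and C3, and the calculation finds this ring in a boat shape. The reactant `Clc1ccc([C:9]([CH2:8][CH2:6][CH:2]=[CH2:1])=[CH2:3])cc1` carries two terminal alkene units joined by the two methylene carbons C6 and C8. One alkene is C1-C2, with C2 bonded to C6. The other is C9-C3, with C9 bonded to C8 and to the chlorophenyl ring. Reading the whole step, `Clc1ccc([C:9]([CH2:8][CH2:6][CH:2]=[CH2:1])=[CH2:3])cc1>>Clc1ccc([C:9](=[CH2:8])[CH2:3][CH2:1][CH:2]=[CH2:6])cc1`, bond by bond gives the following. C1-C3 forms between the two methylene ends of the alkenes. C6-C8 breaks between the two saturated carbons. C2-C6 rises to a double bond, and so does C8-C9. C1-C2 drops to a single bond, and C9-C3 does likewise. The chlorophenyl ring stays on C9 throughout and none of its own bonds is on the list of those that change.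

Written without labels, the product `C=CCCC(=C)c1ccc(Cl)cc1` is the same molecule as the reactant; only the places of the labelled carbons differ. Two things are then open. How high does the boat saddle point lie above the reactant? And by how much does that number differ when other levels are applied to the same set of optimised structures, the saddle point and the minima on both sides of it?

A convention is needed before any energy is quoted: unless something else is named, an energy here is an electronic energy at B3LYP-D3(BJ)/def2-SVP in the gas phase, and a barrier is counted from the reactant at its lowest located minimum. At the level of the geometries themselves, the step has a barrier of 38.1 kcal/mol in electronic energy above the reactant at its lowest located minimum at B3LYP-D3(BJ)/def2-SVP in the gas phase. The two sides of the step come out with a reaction energy of 0.0 kcal/mol in electronic energy between the separate, relaxed molecules of the two sides at B3LYP-D3(BJ)/def2-SVP in the gas phase.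

The remaining levels are single points, taken here in the order of their names. Beginning with the level closest in name to that of the geometries, in electronic energy in the gas phase, the change from B3LYP-D3(BJ)/def2-SVP to B3LYP/6-31G(d)//B3LYP-D3(BJ)/def2-SVP raises the barrier, counted from the reactant at its lowest located minimum, by 2.3 kcal/mol. Turning next to the hybrid with the triple-zeta basis, in electronic energy in the gas phase, the change from B3LYP-D3(BJ)/def2-SVP to PBE0-D3(BJ)/def2-TZVP//B3LYP-D3(BJ)/def2-SVP raises the barrier, counted from the reactant at its lowest located minimum, by 1.2 kcal/mol. Two levels share one functional and differ in basis set. For one of them, in electronic energy in the gas phase, the change from B3LYP-D3(BJ)/def2-SVP to M06-2X/6-311+G(d,p)//B3LYP-D3(BJ)/def2-SVP raises the barrier, counted from the reactant at its lowest located minimum, by 3.8 kcal/mol. For its partner, in electronic energy in the gas phase, the change from B3LYP-D3(BJ)/def2-SVP to M06-2X/def2-TZVP//B3LYP-D3(BJ)/def2-SVP raises the barrier, counted from the reactant at its lowest located minimum, by 4.0 kcal/mol. For the range-separated level that closes the series, in electronic energy in the gas phase, the change from B3LYP-D3(BJ)/def2-SVP to ωB97X-D/def2-TZVP//B3LYP-D3(BJ)/def2-SVP raises the barrier, counted from the reactant at its lowest located minimum, by 6.7 kcal/mol. What this case documents is six numbers for one saddle point, and nothing beyond that; set side by side, keeping the structures of the saddle point and of the minima on both sides as B3LYP-D3(BJ)/def2-SVP gave them, the barrier in electronic energy above the reactant at its lowest located minimum in the gas phase is 38.1 kcal/mol at B3LYP-D3(BJ)/def2-SVP, 40.4 kcal/mol at B3LYP/6-31G(d), 41.9 kcal/mol at M06-2X/6-311+G(d,p), 42.1 kcal/mol at M06-2X/def2-TZVP, 39.4 kcal/mol at PBE0-D3(BJ)/def2-TZVP and 44.8 kcal/mol at ωB97X-D/def2-TZVP.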